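`C[c:6]1[n:8][n:5][n:7](-c2ccccc2C=O)[n:1]1`

A methyl group sits on C6 and a benzene ring on N7 in the step `C[c:6]1[n:8][n:5][n:7](-c2ccccc2C=O)[n:1]1>>C[C:6]#[N+:1][N-:7]c1ccccc1C=O.[N:8]#[N:5]`. As drawn, from left to right, this step is a loss of dinitrogen from a 2-substituted tetrazole to a nitrile imine. The reactant is built on a five-membered ring of one carbon and four nitrogens, joined in the sequence C6, N8, N5, N7, N1 and back to C6. N1 and N8 flank C6, and N1 and N5 flank N7. N1, N5 and N8 carry no substituent, and the reactant has no formal charges. On the benzene ring, the carbon next to the one bound to N7 holds an aldehyde group. Two bonds of the ring break: C6-N8 and N7-N5. The pair N5 and N8 departs as dinitrogen, a neutral molecule, and N5-N8 rises to a triple bond. C6-N1 also rises to a triple bond. The other product is an open chain of C6, N1 and N7, with the methyl group at the C6 end and the aryl group at the N7 end. Its formal charges are positive on N1 and negative on N7. A barrier is counted from the reactant at its lowest located minimum; every structure stays as optimised in the gas phase; a solvent model changes the energy alone; the level is B3LYP-D3(BJ)/def2-SVP throughout, and the kind of energy is electronic. The barrier of this step is 37.5 kcal/mol in the gas phase, 39.3 kcal/mol in a conductor-like polarizable continuum model of acetonitrile; that makes a shift of +1.8 kcal/mol. Looking at all 274 counted steps of this class, this change of medium moves the barrier by +3.0 kcal/mol in the median; +1.0 kcal/mol to +3.6 kcal/mol covers eight of ten steps; this step is one of the counted; it lies within that span. As for a further step of this class, its barrier in the gas phase plus 3.0 kcal/mol stands for the one in the conductor-like model of acetonitrile; the margin that goes with the estimate is 2.0 kcal/mol, the span's greatest distance from the median; such a margin leaves the continuum model's own error aside; the margin of this class is larger than half of its median shift (2.0 kcal/mol against 3.0 kcal/mol): in eight of ten counted steps the barrier shifts the same way, by +1.0 kcal/mol at one end and +3.6 kcal/mol at the other. Worked through for this step, 37.5 kcal/mol plus 3.0 kcal/mol equals 40.5 kcal/mol, while the conductor-like model of acetonitrile gives 39.3 kcal/mol; the two lie 1.2 kcal/mol apart, inside the margin; the barrier in the gas phase, left as it is, lies 1.8 kcal/mol from the value computed in the conductor-like model of acetonitrile.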